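`CC[B:9](CC)[CH2:4]/[CH:2]=[CH:3]/Br`

B9-C3 and B9-C4 are the bonds to be made and broken in `CC[B:9](CC)[CH2:4]/[CH:2]=[CH:3]/Br>>CC[B:9](CC)[C@@H:3](Br)[CH:2]=[CH2:4]`. The step drawn here, read from left to right, is a 1,3-borotropic shift of an allylboron compound. On the left stands the allylboron compound `CC[B:9](CC)[CH2:4]/[CH:2]=[CH:3]/Br`: B9 carries two ethyl groups and the methylene carbon C4, C4 is bonded to C2, and C2 is joined by a double bond to C3, which bears bromine and one hydrogen. C4 and the bromine are drawn trans across that double bond. On the right stands its isomer `[CH2:4]=[CH:2][C@H:3](Br)[B:9](CC)CC`, in which C3 is bonded to B9, bromine, hydrogen and C2, and is a stereocentre drawn with one definite configuration. B9 passes from C4 to C3: B9-C3 is the new bond, and B9-C4 is lost. C4-C2 rises to a double bond, and C2-C3 drops to a single bond. C4 is now the terminal methylene carbon of a vinyl group on C3. Electronic energies in the gas phase are used throughout; by reaction energy is meant the difference between the reactant and the product, each at its lowest located minimum; one set of geometries, optimised at B3LYP-D3(BJ)/def2-SVP, serves both levels. At B3LYP/def2-SVP this step's reaction energy is -1.7 kcal/mol; at B3LYP-D3(BJ)/def2-SVP it is -4.1 kcal/mol: a shift of -2.4 kcal/mol. Among the 211 steps counted for this class, the same change of level shifts the reaction energy by -1.9 kcal/mol in the median, by -2.9 kcal/mol to -0.8 kcal/mol in eight of ten; this step is among those counted and lies inside that span. As to a further step of the class, take 1.9 kcal/mol off its reaction energy at B3LYP/def2-SVP to estimate the one at B3LYP-D3(BJ)/def2-SVP, usually to within 1.1 kcal/mol, as far as that span reaches from the median; the margin is on the shift between the two levels alone, not on how accurate either level is. Applied to this step, the rule turns -1.7 kcal/mol into -3.6 kcal/mol (less 1.9 kcal/mol), against -4.1 kcal/mol at B3LYP-D3(BJ)/def2-SVP, a gap of 0.5 kcal/mol, inside the margin.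

How often such an estimate holds was counted on some computed cases of the class; for further cases it may hold less often.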